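`[CH:6]#[N+:9][O-:1].N#CC[N:3]=[CH2:5]`

Student: Which atoms make up the ring in this step, and what changes at each of them?

Tutor: The ring in which the bonds change is made of five atoms, N3, C6, N9, O1 and C5, in `[CH:6]#[N+:9][O-:1].N#CC[N:3]=[CH2:5]>>N#CC[N:3]1[CH:6]=[N:9][O:1][CH2:5]1`. As drawn, from left to right, this step is a 1,3-dipolar cycloaddition of a nitrile oxide to an imine. On the left stands the nitrile oxide `[CH:6]#[N+:9][O-:1]`: C6 carries one hydrogen and a triple bond to N9, N9 has a formal positive charge, and O1 on N9 has a formal negative charge. Beside it stands the imine `[CH2:5]=[N:3]CC#N`, with a double bond N3-C5; C5 is a methylene end, and N3 bears a cyanomethyl group. On the right stands one molecule, `N#CC[N:3]1[CH:6]=[N:9][O:1][CH2:5]1`, with no formal charges. Two bonds form, C6-N3 and O1-C5, each between one atom of the nitrile oxide and one atom of the imine. C6-N9 is drawn as a double bond on the product side, where the reactant side has a triple bond, and N3-C5 drops to a single bond. Both reaction energies are taken between the separate, relaxed molecules of the two sides, the reactant side's energy being taken off the product side's; in this class two molecules become one; a single level serves throughout, B3LYP-D3(BJ)/def2-SVP in the gas phase, for geometries and harmonic frequencies too. For this step the calculation gives a reaction energy of -40.0 kcal/mol in electronic energy and of -34.6 kcal/mol with zero-point energy: its correction is +5.4 kcal/mol. Zero-point energy is what vibrations hold even at absolute zero; two molecules end as one, so free motion has turned into further vibrations, and the product side holds more zero-point energy. Over all 22,029 computed steps in which two molecules become one, whatever their class, none larger than 28 non-hydrogen atoms, the median correction is +4.5 kcal/mol, four in five from +3.4 kcal/mol to +5.6 kcal/mol; for a similar step of a class not counted here: add 4.5 kcal/mol to its electronic reaction energy; margin 1.1 kcal/mol. That margin comes from the classes counted, most of them cycloadditions, and holds less often outside them. Set apart as this class, 74 counted steps show a median correction of +4.1 kcal/mol, with +3.5 kcal/mol to +5.0 kcal/mol for four in five; this step's own correction lies over that range. On a further step of the class the estimate of the reaction energy with zero-point energy is its electronic reaction energy plus 4.1 kcal/mol, give or take 0.9 kcal/mol, that range's farthest reach from its median; the two margins come from how far the corrections scatter; the error of the level itself is in neither. Here the rule by the count of molecules yields -35.5 kcal/mol and the calculation -34.6 kcal/mol: a gap of 0.9 kcal/mol, inside that rule's margin of 1.1 kcal/mol. With the class's median instead, -40.0 kcal/mol plus 4.1 kcal/mol makes -35.9 kcal/mol, 1.3 kcal/mol away from the computed -34.6 kcal/mol, outside the class's margin of 0.9 kcal/mol; on this step the rule by the count of molecules is the closer of the two.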